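`C1CO[B:9]([CH2:3][CH:6]=[CH2:1])O1.CCC[CH:5]=[O:7]`

The ring of atoms in which the bonds change takes in C5, C1, C6, C3, B9 and O7 of this reaction: `C1CO[B:9]([CH2:3][CH:6]=[CH2:1])O1.CCC[CH:5]=[O:7]>>CCC[C@@H:5]([CH2:1][CH:6]=[CH2:3])[O:7][B:9]1OCCO1`. At the saddle point those reacting atoms stand as a ring of six atoms, in a chair. On the left of the scheme are two molecules. One is `C=CCB1OCCO1`, an allyl group on boron, with the boron held in a five-membered ring made up of two oxygens and the two carbons of an ethylene glycol unit. The other is butanal, `CCCC=O`. On the right is one molecule, `C=CC[C@H](CCC)OB1OCCO1`. As drawn, from left to right, this step is an allylboration of an aldehyde.

Take the allyl group atom by atom. C3 is the methylene carbon bonded to boron, C6 is the middle carbon, and C1 is the methylene end of the double bond. In the aldehyde, C5 is the carbonyl carbon and O7 is its oxygen.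

Two bonds form in this step. C1-C5 is a new carbon-carbon bond, joining the methylene end of the allyl group to the carbonyl carbon. B9-O7 is a new bond between boron and the aldehyde oxygen. One bond breaks: C3-B9 is lost, and the allyl group comes away from boron at the carbon that held it. Three further bonds change order. C1-C6 drops to a single bond. C6-C3 rises to a double bond. O7-C5 drops to a single bond. The double bond of the allyl group has thus moved along by one carbon, and the group ends up attached through what was its alkene end.

Now the groups at the reacting atoms. C5 bears a propyl chain and a hydrogen. C1 and C3 each bear two hydrogens, and C6 bears one hydrogen, so the three allyl carbons carry no substituent. B9 bears the two ring oxygens on both sides of the scheme, and the five-membered ring is the same on both sides. In the product, C5 holds four different groups: the propyl chain, a hydrogen, O7 and C1. The product is drawn with one configuration at that new stereocentre.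

Counted from the complex of the two partners, the energies are electronic, at B3LYP-D3(BJ)/def2-SVP in the gas phase; how far a bond has come is measured by the share made of its change in Wiberg bond order from end to end of the path. 8.9 kcal/mol is the barrier, -32.2 kcal/mol the reaction energy. The saddle point in numbers: C1-C5 2.30 Å (bond order 0.28), B9-O7 1.56 Å (bond order 0.68) and C3-B9 1.71 Å (bond order 0.71). There the three forming and breaking bonds have come 37% of their way on the mean; in its class, 67 steps computed alike, the median is 38% and eight of ten lie between 29% and 45%: this step lies inside that span. Cut in two at their median reaction energy, -36.4 kcal/mol, these steps part so: the more downhill half has its saddle points at a median of 34%, the other half at 43%: in this class the bonds have come less far at the saddle points of the more downhill steps; this step is of the less downhill half. Three classes computed alike, in the order of their median reaction energies, each with that median and with the median of how far the bonds have come at its saddle points: this step's class, 67 steps: -36.4 kcal/mol, 38%; a 1,3-dipolar cycloaddition of a nitrone to an alkene, 415 steps: -20.9 kcal/mol, 39%; a [2+2] cycloreversion of a beta-lactam to an alkene and an isocyanate, 34 steps: +13.8 kcal/mol, 66%. On a next step of this step's class allow for 9 points to either side of the class's median: eight of ten or more of its steps lie within that; less far the more downhill that next step is.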